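How far have the two forming bonds come at the saddle point of the step `[CH:5]#[N+:1][CH2-:2].CC(=O)O[CH:8]=[C:3](C)C>>CC(=O)O[C@H:8]1[CH:5]=[N:1][CH2:2][C:3]1(C)C`, and how does that stand among the steps of its class and beside their reaction energies?

Two bonds have to be made, C5-C8 and C2-C3, and none has to break; C8-C3 drops to a single bond. As drawn, from left to right, this step is a 1,3-dipolar cycloaddition of a nitrile ylide to an alkene.

The nitrile ylide is `[CH:5]#[N+:1][CH2-:2]`. Its three reacting atoms stand in a row, with N1 in the middle. C5 carries one hydrogen and is joined to N1 by a triple bond as drawn. N1 bears the positive formal charge. C2 is a methylene end that bears the negative formal charge and is joined to N1 by a single line as drawn. Hydrogens alone sit on C5 and C2, and the ylide carries no other group.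

The alkene is `CC(=O)O[CH:8]=[C:3](C)C`. Its double bond joins C8 and C3. C8 carries one hydrogen and the single-bonded oxygen of an acetate ester group. C3 carries two methyl groups and no hydrogen. Both alkene ends thus bear substituents, and the two ends differ from each other.

The product is `CC(=O)O[C@H:8]1[CH:5]=[N:1][CH2:2][C:3]1(C)C`. Its ring has five members: four carbons and one nitrogen. The ylide supplies C5, N1 and C2 to that ring, the alkene C8 and C3. The new bonds show which end meets which: C5, the carbon with one hydrogen, is bonded to C8, the carbon with the ester oxygen, and C2, the methylene end, is bonded to C3, the carbon with the two methyl groups. Going round from N1, the ring runs through C2, C3, C8 and C5 and back to N1. N1 and C5 are joined there by a double bond, and C5 still carries its one hydrogen. No formal charge stands in the product. C3 is now bonded to four carbons. C8 is drawn as a stereocentre and bears one hydrogen, the ester oxygen, C5 and C3. None of the bonds that change lies inside the acetate ester group or the methyl groups.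

How far a bond has come means the share that it has made of its change in Wiberg bond order between the path's two ends; energies are electronic, at B3LYP-D3(BJ)/def2-SVP, in the gas phase, counted from the complex of the two partners. This step's barrier is 15.1 kcal/mol and its reaction energy -59.3 kcal/mol. At the saddle point C5-C8 measures 2.38 Å (bond order 0.26) and C2-C3 measures 2.44 Å (bond order 0.25). The 166 steps of its class, computed alike, have a median of 23% for how far the two forming bonds have come at the saddle point, and eight of ten lie between 17% and 27%; here it is 26% on the mean: this step lies at the upper edge of that span. Cut in two at their median reaction energy, -61.9 kcal/mol, these steps part so: the more downhill half has its saddle points at a median of 22%, the other half at 24%: in this class the bonds have come less far at the saddle points of the more downhill steps; this step is of the less downhill half. Beside two other classes computed alike, from the most downhill on, each with its median reaction energy and the median of how far the bonds have come at its saddle points: this step's own class, 166 steps: -61.9 kcal/mol, 23%; 209 steps of the kind a four-electron ring opening of a 2H-oxete: -27.6 kcal/mol, 48%; 71 steps of the kind a 1,3-dipolar cycloaddition of nitrous oxide to an alkene: +0.9 kcal/mol, 42%. With the geometries unchanged, a better level, ωB97M-V/def2-TZVP, gives this step a reaction energy of -68.6 kcal/mol. At ωB97M-V/def2-TZVP the median reaction energy for this step's class would be about -70 kcal/mol in place of -61.9 kcal/mol. At ωB97M-V/def2-TZVP the median reaction energy for the 1,3-dipolar cycloaddition of nitrous oxide to an alkene would be about -5 kcal/mol in place of +0.9 kcal/mol, so over half of the steps counted for it are downhill, not uphill.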